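How high is the barrier for this step, and which of the several numbers people quote is the barrier?

Start with the drawing: `COC(=O)[C@@:7]12[C@@H](OC)C[C@@H:1]([CH:2]=[CH:8]1)[O:6][C:5]2=O>>COC(=O)[C:7]1=[CH:8][CH:2]=[CH:1]C[C@@H]1OC.O=[C:5]=[O:6]`. On the left, C7 carries the ester group and is bonded to C5, the lactone carbonyl carbon, and to C8 of the alkene. The carbon next to C7 on the saturated side bears a methoxy group. O6 links C5 to C1, and C1 is bonded to C2, the other alkene carbon. On the right, C5 and O6 have left as carbon dioxide, so C7-C5 and C1-O6 both break. C7-C8, C2-C1 and C5-O6 each rise to a double bond, and C8-C2 drops to a single bond. The step drawn here, read from left to right, is a retro-Diels-Alder loss of carbon dioxide from the bicyclic adduct of a 2-pyrone and an alkene.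

From the structures one would expect both bonds to stretch in one concerted move. The forecaster reasoned that partly developed conjugation between the ester group and the new C7-C8 double bond would help the saddle point. The methoxy group was thought to be a mild spectator. The forecaster reasoned that the new pi bonds and the great stability of carbon dioxide should repay the sigma bonds that break. It expected the reaction to run downhill.

Now we can leave the drawing. What follows is electronic energy at ωB97M-V/def2-TZVP on geometries from B3LYP-D3(BJ)/def2-SVP in the gas phase wherever nothing else is named, with each barrier counted from the reactant at its lowest located minimum. For the bare electronic energy, the calculation arrives at a barrier of 34.5 kcal/mol in electronic energy above the reactant at its lowest located minimum at ωB97M-V/def2-TZVP//B3LYP-D3(BJ)/def2-SVP in the gas phase. The blind forecast of 31.0 kcal/mol for the barrier in electronic energy above the reactant at its lowest located minimum at ωB97M-V/def2-TZVP//B3LYP-D3(BJ)/def2-SVP in the gas phase came out 3.5 kcal/mol too low.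

Keep the same saddle point in mind while the kind of energy changes. With zero-point energy included, the step has a barrier of 32.1 kcal/mol in electronic energy with zero-point energy above the reactant at its lowest located minimum at ωB97M-V/def2-TZVP//B3LYP-D3(BJ)/def2-SVP in the gas phase. Enthalpy gives a barrier of 32.4 kcal/mol in enthalpy above the reactant at its lowest located minimum at ωB97M-V/def2-TZVP//B3LYP-D3(BJ)/def2-SVP in the gas phase.

The free energy of activation is the difference in free energy between the saddle point and the reactant, the quantity that enters the rate of the step. The harmonic treatment yields a barrier of 31.6 kcal/mol in free energy (harmonic, 1 atm) above the reactant at its lowest located minimum at ωB97M-V/def2-TZVP//B3LYP-D3(BJ)/def2-SVP in the gas phase. Treating the low modes after Grimme yields a barrier of 31.7 kcal/mol in free energy (low modes after Grimme, 1 atm) above the reactant at its lowest located minimum at ωB97M-V/def2-TZVP//B3LYP-D3(BJ)/def2-SVP in the gas phase. Changing the standard state leaves us with a barrier of 31.6 kcal/mol in free energy (harmonic, 1 M) above the reactant at its lowest located minimum at ωB97M-V/def2-TZVP//B3LYP-D3(BJ)/def2-SVP in the gas phase and a barrier of 31.7 kcal/mol in free energy (low modes after Grimme, 1 M) above the reactant at its lowest located minimum at ωB97M-V/def2-TZVP//B3LYP-D3(BJ)/def2-SVP in the gas phase.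

Next, hold the geometries still and change the method. With the saddle point and the minima on both sides kept as optimised at B3LYP-D3(BJ)/def2-SVP, the barrier in electronic energy above the reactant at its lowest located minimum in the gas phase comes to 27.8 kcal/mol at B3LYP-D3(BJ)/def2-SVP, 27.7 kcal/mol at B3LYP/6-31G(d), 27.3 kcal/mol at B3LYP-D3(BJ)/6-31G(d) and 34.5 kcal/mol at ωB97M-V/def2-TZVP. Two of those methods can be set against the one that made the geometries. In electronic energy in the gas phase, the change from B3LYP-D3(BJ)/def2-SVP to B3LYP/6-31G(d)//B3LYP-D3(BJ)/def2-SVP moves the barrier, counted from the reactant at its lowest located minimum, by 0.1 kcal/mol, which counts as about the same. In electronic energy in the gas phase, the change from B3LYP-D3(BJ)/def2-SVP to B3LYP-D3(BJ)/6-31G(d)//B3LYP-D3(BJ)/def2-SVP moves the barrier, counted from the reactant at its lowest located minimum, by 0.5 kcal/mol, which counts as about the same.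

That leaves the place where the step leads. The path ends with a -9.2 kcal/mol reaction energy in electronic energy between the minima at the two ends of the path at ωB97M-V/def2-TZVP//B3LYP-D3(BJ)/def2-SVP in the gas phase. The same path also shows a -13.1 kcal/mol reaction energy in electronic energy between the minima at the two ends of the path at B3LYP-D3(BJ)/def2-SVP in the gas phase. The separated products give a -6.5 kcal/mol reaction energy in electronic energy between the separate, relaxed molecules of the two sides at ωB97M-V/def2-TZVP//B3LYP-D3(BJ)/def2-SVP in the gas phase. The blind forecast of -6.0 kcal/mol for the reaction energy in electronic energy between the separate, relaxed molecules of the two sides at ωB97M-V/def2-TZVP//B3LYP-D3(BJ)/def2-SVP in the gas phase came out 0.5 kcal/mol too high, which counts as a hit.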